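`C[C:8](C)=[CH:1]N[C:4](=O)[NH2:9]`

Two methyl groups sit on C8, a hydrogen and a nitrogen sit on C1, and C4 carries a carbonyl oxygen and the amino group N9, all in the step `C[C:8](C)=[CH:1]N[C:4](=O)[NH2:9]>>C[C:8](C)([CH:1]1N[C:4]1=O)[NH2:9]`. The steps classed with this one are steps that start from one molecule, taken from two public data sets and computed anew; they share one pattern of bonds with it: a carbon-carbon bond forms, a carbon-nitrogen bond forms, a carbon-nitrogen bond breaks and a carbon-carbon double bond becomes a single bond. In the steps of one class the same bonds change and the same ones share an atom; the members have at most 10 non-hydrogen atoms. The reactant is a urea. C4 is its carbonyl carbon, with N9 as the free amino end on one side and, on the other, a nitrogen bearing one hydrogen that links C4 to C1. A double bond joins C1 and C8, and of these two alkene carbons only C1 bears a hydrogen. Between the two sides of the reaction the amino group changes its carbon: C4-N9 breaks and C8-N9 forms. C4-C1 forms in the same step, and C8-C1 drops to a single bond. At the saddle point C1, C4, N9 and C8 make up a ring of four atoms. The product holds a new three-membered ring of C1, C4 and the nitrogen between them, an aziridinone with its carbonyl at C4. C1 now bears C8 as a ring substituent, and C8 is a saturated carbon carrying the amino group N9 beside its two methyl groups. On geometries from B3LYP-D3(BJ)/def2-SVP throughout: electronic energies in the gas phase, with barriers from the minimum at the reactant end of the path. 86.2 kcal/mol at M06-2X/def2-TZVP, 84.6 kcal/mol at ωB97M-V/def2-TZVP: this step's barrier moves by -1.6 kcal/mol between the two. Among the 182 steps of its class computed alike the median move is -1.1 kcal/mol; between -2.2 kcal/mol and -0.2 kcal/mol lie eight of ten: this step lies inside that span. An estimate for a next step of the class computed alike: its barrier at M06-2X/def2-TZVP and the class's median on top, 1.1 kcal/mol either way, for the barrier at ωB97M-V/def2-TZVP; eight of ten or more of the counted steps bear that out. Left as it stands, this step's 86.2 kcal/mol at M06-2X/def2-TZVP lies 1.6 kcal/mol from its barrier at ωB97M-V/def2-TZVP; the class's median added gives a sum of 85.1 kcal/mol, 0.5 kcal/mol away: within the allowance. This step is itself among the 182 steps counted.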